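At the reactant end of the path there are two small molecules on the page: the alcohol `C[CH2:5][OH:4]` and the imine `[CH2:1]=[N:9]COC`. The alcohol is a two-carbon chain with its oxygen O4 on C5; O4 carries H4, and C5 carries H5, one more hydrogen and the methyl group. The imine has a methylene end, C1, joined by a double bond to N9, and N9 carries a methylene that leads on through an oxygen to a methyl group. Written out with its labels, the step is `C[CH2:5][OH:4].COC[N:9]=[CH2:1]>>C[CH:5]=[O:4].COC[NH:9][CH3:1]`. As drawn, from left to right, this step is an uncatalysed transfer of two hydrogens from an alcohol to an imine.

Read the drawing across. H5-C5 breaks, and O4-H4 breaks. H5-C1 forms, and H4-N9 forms. So H5 moves from C5 to C1, and H4 moves from O4 to N9. C5-O4 rises to a double bond, giving `C[CH:5]=[O:4]`. C1-N9 drops to a single bond, and the imine ends up as `[CH3:1][NH:9]COC`. Both hydrogens leave neighbouring atoms of the alcohol and land on the two atoms of one double bond. Six atoms take part in the drawn changes: C5, O4, H4, H5, C1 and N9. The methyl group on C5 and everything beyond N9 stay as drawn on both sides. The drawing holds only these two molecules, with no metal, acid or base beside them, and no atom carries a formal charge.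

Two things are open: how high the top of the path stands, and how far the bonds have come there. Unless the sentence names something else, read every energy as electronic energy at B3LYP-D3(BJ)/def2-SVP in the gas phase and every barrier as measured from the complex of the two partners. By bond order is meant the Wiberg bond order in the IAO basis. The path has a single stage.

The atoms to watch along the way are H4 and H5. At 27% of the stretch of the path in which the bonds change, the electronic energy at B3LYP-D3(BJ)/def2-SVP in the gas phase is 19.2 kcal/mol above the complex of the two partners, with H5-C1 at 1.74 Å (bond order 0.10), H4-N9 at 1.52 Å (0.20), H5-C5 at 1.12 Å (0.84), O4-H4 at 1.01 Å (0.68).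

Where does the transition state lie? The transition state comes at 47% of the stretch of the path in which the bonds change. How high does the path stand there? The climb comes out as a 28.8 kcal/mol barrier above the complex of the two partners, in electronic energy at B3LYP-D3(BJ)/def2-SVP in the gas phase. Beside it stands a 35.5 kcal/mol barrier above the complex of the two partners, in electronic energy at ωB97M-V/def2-TZVP//B3LYP-D3(BJ)/def2-SVP in the gas phase. How far have the bond changes come at that top? Judged by how far the bond changes have come at the transition state, 45% on average (under 40% early, over 60% late), the transition state is central; the per cent of the stretch says where it lies on the way, which is another measure.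

On the other side of the top, the atoms to read are C1 and N9, each with its new hydrogen. At 96% of the stretch of the path in which the bonds change, the electronic energy at B3LYP-D3(BJ)/def2-SVP in the gas phase is 1.9 kcal/mol above the complex of the two partners, with H5-C1 at 1.11 Å (bond order 0.89), H4-N9 at 1.02 Å (0.85), H5-C5 at 1.93 Å (0.05), O4-H4 at 1.78 Å (0.06).

In the calculation, from the point at 96% of that stretch the energy has 9.6 kcal/mol yet to fall to the minimum at the product end of the path. The calculation gives a reaction energy that comes to -7.7 kcal/mol between the minima at the two ends of the path, in electronic energy at B3LYP-D3(BJ)/def2-SVP in the gas phase.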